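`C[CH:7]=[C:8]=O.Fc1cc(F)cc([CH:5]=[O:1])c1>>C[C@H:7]1[C:8](=O)[O:1][C@@H:5]1c1cc(F)cc(F)c1`

`C[CH:7]=[C:8]=O.COC(OC)[CH:5]=[O:1]>>COC(OC)[C@H:5]1[C@H:7](C)[C:8](=O)[O:1]1`

Read from left to right, both reactions drawn here are of one class: each is a [2+2] cycloaddition of a ketene with a carbonyl compound to a beta-lactone.

The ketene is the same in both reactions: methylketene, with a methyl group on C7, a double bond from C7 to C8, and a second double bond from C8 to its oxygen. The other partner in each is an aldehyde, and its reacting end is the carbonyl, carbon C5 and oxygen O1. Two bonds form, C7-C5 and C8-O1, in both reactions alike. No bond breaks outright: C7-C8 drops to a single bond and C5-O1 drops to a single bond. The one change is the group on C5, and C5 is itself an atom at which a new bond forms. In the 3,5-difluorophenyl member, C5 carries a benzene ring with fluorine at the two meta positions, making the aldehyde 3,5-difluorobenzaldehyde. In the dimethoxymethyl member, C5 carries a single carbon with two methoxy groups and one hydrogen on it, making the aldehyde an acetal of glyoxal. Each product is a four-membered ring of three carbons and one oxygen, a beta-lactone with the ring carbonyl kept from the ketene. In each product the methyl group stays on C7 and the changed group stays on C5.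

A gap is called only where it is larger than 1.0 kcal/mol; the level B3LYP-D3(BJ)/def2-SVP and the gas phase apply to every barrier here; a barrier means, for both members, the height above the separated molecules; both kinds of energy rest on the geometries computed at B3LYP-D3(BJ)/def2-SVP, and the harmonic frequencies are computed there too; a free energy here means 298.15 K and an ideal gas at 1 atm for every molecule; at the saddle point the two molecules move as one: of two molecules' translation and rotation only one molecule's is left, and the free energy counts that loss where the electronic energy does not.

The barriers in electronic energy are 16.1 kcal/mol for the 3,5-difluorophenyl member and 16.7 kcal/mol for the dimethoxymethyl member: the two lie 0.6 kcal/mol apart, too close to call.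

For the 3,5-difluorophenyl member the barrier in free energy is 29.6 kcal/mol, for the dimethoxymethyl member it is 31.2 kcal/mol: the two lie 1.6 kcal/mol apart, and the 3,5-difluorophenyl member has the lower barrier.

With the change of the kind of energy the 3,5-difluorophenyl member's barrier moves by +13.5 kcal/mol and the dimethoxymethyl member's by +14.5 kcal/mol: the gap (the dimethoxymethyl member's barrier less the 3,5-difluorophenyl member's) goes from +0.6 kcal/mol to +1.6 kcal/mol and so moves by 1.0 kcal/mol.

Over 461 counted pairs, made of 357 reactions of this class, a gap moves by 0.3 kcal/mol in the median where a barrier moves by 14.1 kcal/mol (sizes alone), and by 0.8 kcal/mol or less in eight pairs of ten; where the gap is called in electronic energy, in 338 pairs, the order holds in free energy in 325, turns in none and is too close to call in 13; this pair is one of those counted.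

When a further pair of the class is taken up, the gap in free energy is estimated as the gap in electronic energy, plus or minus 0.8 kcal/mol in eight cases of ten; a barrier by itself moves by 14.1 kcal/mol in the median, at least twice as far as a gap (0.3 kcal/mol); these numbers leave aside how near the harmonic treatment comes to the truth.

This pair's gap moves by 1.0 kcal/mol, beyond the allowance of 0.8 kcal/mol; and an order that cannot be called in electronic energy is called in free energy: the lower barrier is the 3,5-difluorophenyl member's.

How often such an estimate holds was counted on some computed cases of the class; for further cases it may hold less often.

With the geometries unchanged, a better level, ωB97M-V/def2-TZVP, gives electronic barriers of 22.7 kcal/mol for the 3,5-difluorophenyl member and 20.7 kcal/mol for the dimethoxymethyl member. By those values the dimethoxymethyl member has the lower barrier. In free energy, by the same corrections as above, they become 36.2 kcal/mol for the 3,5-difluorophenyl member and 35.2 kcal/mol for the dimethoxymethyl member, so there the two barriers are too close to rank.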